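The forecaster thought of the nitrogen-nitrogen double bond in `C[C@H]1[C@H](C(F)(F)F)[C@@H:6]2[CH:7]=[CH:3][C@H:9]1[N:4]=[N:1]2>>C[C@H]1[C@H](C(F)(F)F)[CH:6]=[CH:7][CH:3]=[CH:9]1.[N:4]#[N:1]` as a bridge ready to leave. The step drawn here, read from left to right, is a retro-Diels-Alder loss of dinitrogen from the bicyclic adduct of an azine and an alkene.

Read the drawing with me. The carbons make a six-membered ring. N4 sits on C9 and N1 sits on C6, and the two nitrogens share a double bond. On one side of the ring, the C7-C3 double bond runs between C6 and C9. On the other side stand the carbon with the methyl group, joined to C9, and the carbon with the trifluoromethyl group, joined to C6. What must change? C9-N4 and N1-C6 break, and the nitrogens leave as dinitrogen. C7-C3 drops to a single bond, while C6-C7 and C9-C3 each rise to a double bond.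

What would you expect from that drawing alone? The forecaster reasoned that the stable triple bond of dinitrogen and the new conjugated diene should supply a very large driving force. The forecaster argued that the methyl and trifluoromethyl groups should change the barrier only slightly, since neither stands directly on a reacting atom. The forecaster guessed a figure for the barrier on that reasoning. The forecaster reasoned that a step so strongly exothermic should have an early transition state. It expected the carbon-nitrogen bonds to be stretched only part of the way there. It expected near-equal lengths for C9-N4 and N1-C6, and it expected N1-C6 to be marginally the longer of the two.

Now turn to the calculation. What are the ground rules for its energies? Unless something else is named, barriers are counted from the reactant at its lowest located minimum and given in electronic energy, in the gas phase, at ωB97M-V/def2-TZVP//B3LYP-D3(BJ)/def2-SVP. What separates the two ends of the path? Between them lies a reaction energy of -36.9 kcal/mol between the separate, relaxed molecules of the two sides, in electronic energy at ωB97M-V/def2-TZVP//B3LYP-D3(BJ)/def2-SVP in the gas phase. And how high is the pass you must cross? The calculation gives a barrier of 9.7 kcal/mol above the reactant at its lowest located minimum, in electronic energy at ωB97M-V/def2-TZVP//B3LYP-D3(BJ)/def2-SVP in the gas phase. The blind forecast of 25.0 kcal/mol for the barrier in electronic energy above the reactant at its lowest located minimum at ωB97M-V/def2-TZVP//B3LYP-D3(BJ)/def2-SVP in the gas phase was 15.3 kcal/mol too high.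

Next, take the saddle point one bond at a time. What happens to C9-N4? You start with C9-N4 measuring 1.52 Å at the reactant end of the path and come to C9-N4 measuring 1.80 Å at the transition state. The forecast of 2.02 Å for C9-N4 was 0.22 Å too long. And the other bond? Here you start with N1-C6 measuring 1.53 Å at the reactant end of the path and come to N1-C6 measuring 1.84 Å at the transition state. The forecast of 2.05 Å for N1-C6 was 0.21 Å too long. Set side by side, C9-N4 at the transition state, 1.80 Å, is shorter than N1-C6, 1.84 Å.

Lengths are one measure, and bond orders are another. The bond orders are of Wiberg's kind, in the IAO basis and the charges are IAO charges, at B3LYP-D3(BJ)/def2-SVP. What does the path look like? The path runs in one stage, and along the path N1-C6 and C9-N4 change together. The nitrogen bridge carries a bond order of 2.32 for N4-N1 at the transition state. In the ring you find a bond order of 1.26 for C6-C7, a bond order of 1.24 for C9-C3 and a bond order of 1.60 for C7-C3. And how far have the breaking bonds come? C9-N4 has made 35% of its change in bond order, and N1-C6 has made 37% of its change in bond order. N1-C6 and C9-N4 are about equally far along at the transition state, and the two breaking bonds have made 36% of their change in bond order on average at the transition state. The blind forecast that the transition state would be early holds: the saddle point is early.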